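A five-membered ring that opens at one bond: the forecaster thought first of what the ring would have to give up. I start where it started, with the drawing. The reactant is `Cc1c(N)ncn1O`, labelled `C[c:2]1[c:6](N)[n:9][cH:1][n:4]1O`. N4 carries the hydroxy group. C2 carries the methyl group. C6 carries the amino group. C1 sits between N4 and N9 and bears a hydrogen. The product is `[CH-]=[N+]=C(N)/C(C)=N/O`, an open chain.

I read the change off the two drawings. N4-C1 breaks. That is the only bond drawn as lost, and nothing new is drawn as made. In the product C1 is a terminal carbon with a formal negative charge, and N9 next to it has a formal positive charge. N4 ends up doubly bonded to C2 and keeps its hydroxy group.

Now the forecast. The forecaster reasoned that all the work of the step would lie in giving up the stabilisation of the closed, delocalised ring. It expected the charged open chain to be costly to build as well. It expected the amino group to stabilise the developing positive charge on N9. It thought that the hydroxy group on N4 should ease the opening somewhat. It judged that these helps would leave the barrier high. The forecaster argued that the product should lie much above the reactant, so the transition state should look like the product. From that it inferred that the N4-C1 bond should already be largely broken there, and that the gap should be long.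

I go to the geometry. The calculation starts with N4-C1 at 1.36 Å at the reactant end of the path. At the saddle point it gives N4-C1 at 2.44 Å at the transition state. On that distance: the forecast of 2.10 Å for N4-C1 is 0.34 Å shorter than the calculated value.

How far has the electronic change come at that point? A convention is needed here: by bond order is meant the Wiberg bond order in the IAO basis, by charge the IAO charge, at B3LYP-D3(BJ)/def2-SVP. The calculation gives a bond order of 0.22 for N4-C1 at the transition state, and beside it a bond order of 1.67 for N4-C2. On the other side of the ring it gives a bond order of 1.85 for C1-N9 and a bond order of 1.11 for C6-C2. The charges come in pairs. For the carbon end I have C1 with a charge of 0.02 e at the reactant end of the path and C1 with a charge of -0.14 e at the transition state. For the nitrogen end I have N4 with a charge of 0.08 e at the reactant end of the path and N4 with a charge of -0.13 e at the transition state. As a measure of progress, N4-C1 stands at 87% of its change in bond order. As for the course of the path, the path has a single stage. On the position of the saddle point: the blind forecast that the transition state would be late holds: this is a late transition state.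

Energy remains. The convention: barriers are counted from the minimum at the reactant end of the path; unless something else is named they are given in electronic energy, in the gas phase, at M06-2X/def2-TZVP//B3LYP-D3(BJ)/def2-SVP. From end to end the calculation gives a reaction energy in electronic energy between the minima at the two ends of the path at M06-2X/def2-TZVP//B3LYP-D3(BJ)/def2-SVP in the gas phase that comes to 55.1 kcal/mol. For the climb I check two other functionals. One gives a barrier in electronic energy above the minimum at the reactant end of the path at B3LYP-D3(BJ)/def2-SVP in the gas phase that comes to 54.2 kcal/mol. Another gives a barrier in electronic energy above the minimum at the reactant end of the path at ωB97M-V/def2-TZVP//B3LYP-D3(BJ)/def2-SVP in the gas phase that comes to 58.6 kcal/mol. The one I commit to is a barrier in electronic energy above the minimum at the reactant end of the path at M06-2X/def2-TZVP//B3LYP-D3(BJ)/def2-SVP in the gas phase that comes to 60.3 kcal/mol. On the barrier: the blind forecast of 55.0 kcal/mol for the barrier in electronic energy above the minimum at the reactant end of the path at M06-2X/def2-TZVP//B3LYP-D3(BJ)/def2-SVP in the gas phase lies 5.3 kcal/mol under the calculated value.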